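A: The forecaster saw the drawn structures, the bonds that change, the level, the medium and what was asked.

B: And what could it not see?

A: It saw no number of the calculation: no energy, no length, no bond order and no charge.

B: Then show me what it had in front of it.

A: The step is `C[C:9](=[O:2])[C@@H:3](C1CC1)[SiH3:8]>>C/[C:9]([O:2][SiH3:8])=[CH:3]\C1CC1`. The step drawn here, read from left to right, is a 1,3-shift of a silyl group from carbon to oxygen.

B: Walk me through the left side.

A: C3 bears the silyl group Si8, a cyclopropyl ring and a hydrogen, and it is joined to C9. C9 bears a methyl group and the carbonyl oxygen O2.

B: And the right side?

A: Si8 sits on O2 there, and C3 and C9 share a double bond. The cyclopropyl ring stays on C3, and the methyl group stays on C9.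

B: Which bonds change, then?

A: Si8-C3 breaks and Si8-O2 forms. C9-O2 drops to a single bond, and C3-C9 rises to a double bond.

B: How did the forecaster picture the passage?

A: The forecaster reasoned that silicon would become briefly five-coordinate in a cyclic arrangement bridging C3 and O2. It judged that the electrophilic silicon of the plain silyl group should accept this extra coordination and keep the barrier down.

B: What would work against that?

A: The forecaster expected the demands of the cyclic arrangement and the reorganisation of the pi system to push the barrier up.

B: And the geometry of the transition state?

A: The forecaster argued that the cyclic geometry constrained both bonds, so that neither could be very far along without the other. It expected Si8-C3 to be stretched and Si8-O2 to be already fairly short. It concluded that the transition state would sit near the middle of the path.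

B: Let us go to the calculation. How are the energies counted?

A: Energies are given in electronic energy at ωB97M-V/def2-TZVP//B3LYP-D3(BJ)/def2-SVP in the gas phase, unless something else is named, and a barrier is counted from the reactant at its lowest located minimum.

B: What is the balance between the two sides?

A: The step comes with a reaction energy in electronic energy between the separate, relaxed molecules of the two sides at ωB97M-V/def2-TZVP//B3LYP-D3(BJ)/def2-SVP in the gas phase that comes to -8.5 kcal/mol.

B: And the climb?

A: The calculation arrives at a barrier in electronic energy above the reactant at its lowest located minimum at ωB97M-V/def2-TZVP//B3LYP-D3(BJ)/def2-SVP in the gas phase that comes to 26.0 kcal/mol. The blind forecast of 31.0 kcal/mol for the barrier in electronic energy above the reactant at its lowest located minimum at ωB97M-V/def2-TZVP//B3LYP-D3(BJ)/def2-SVP in the gas phase came out 5.0 kcal/mol too high.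

B: Does the path pause anywhere on the way up?

A: The path has a single stage. The transition state carries a single imaginary frequency of 433i cm-1.

B: What happens to the silicon-carbon bond?

A: The optimised structures give Si8-C3 at 1.91 Å at the reactant end of the path and Si8-C3 at 2.25 Å at the transition state. The forecast of 2.30 Å for Si8-C3 came out 0.05 Å too long, which counts as a hit.

B: And on the oxygen side?

A: The transition state shows Si8-O2 at 1.92 Å. The forecast of 1.95 Å for Si8-O2 came out 0.03 Å too long, which counts as a hit. The path ends with Si8-O2 at 1.68 Å at the product end of the path.

B: Which of the two carries the motion in the imaginary mode?

A: Si8-C3 makes up 56% of the stretching of the two forming and breaking bonds in the imaginary mode, and Si8-O2 makes up 44% of the stretching of the two forming and breaking bonds in the imaginary mode.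

B: What about the electrons?

A: The charges are IAO charges and the bond orders are of Wiberg's kind, in the IAO basis, at B3LYP-D3(BJ)/def2-SVP. Silicon has 0.62 e on Si8 at the reactant end of the path and 0.75 e on Si8 at the transition state. The oxygen has -0.40 e on O2 at the reactant end of the path and -0.50 e on O2 at the transition state. The carbon that gives up the silyl group has -0.41 e on C3 at the reactant end of the path and -0.35 e on C3 at the transition state.

B: What are the bond orders at the saddle point?

A: The two bonds to silicon have a bond order of 0.45 for Si8-O2 and a bond order of 0.40 for Si8-C3. The carbon frame and its oxygen show a bond order of 1.34 for C3-C9 and a bond order of 1.36 for C9-O2.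

B: How far has each bond to silicon come?

A: Si8-O2 has made 55% of its change in bond order, and Si8-C3 has made 55% of its change in bond order. The two forming and breaking bonds have made 55% of their change in bond order on average, with a synchronicity of 1.00 at the transition state. The blind forecast that the transition state would be central holds: this is a central transition state.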